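`C[C:4](=[O:7])[C:5](c1ccco1)=[C:3]=[O:1].C[C:8]#[CH:9]`

Notes to self, starting with what hangs on the reacting atoms. On the ketene partner, a methyl group sits on C4 and a furan ring sits on C5; on the alkyne, C8 carries a methyl group and C9 a hydrogen. The step as drawn: `C[C:4](=[O:7])[C:5](c1ccco1)=[C:3]=[O:1].C[C:8]#[CH:9]>>C[c:4]1[o:7][c:8](C)[cH:9][c:3](=[O:1])[c:5]1-c1ccco1`. The step drawn here, read from left to right, is a [4+2] cycloaddition of an alpha-oxoketene with an alkyne to a 4H-pyran-4-one.

The left side has two separate molecules. One is the ketene, with cumulated double bonds running from C5 through C3 to O1, and with an acetyl group whose carbonyl is C4 and O7. The other is propyne, a terminal alkyne with its triple bond between C8 and C9. The right side has one molecule, a pyranone with O7 in the ring and O1 as the carbonyl oxygen on C3. Two bonds form: O7-C8 joins the acetyl oxygen to the inner alkyne carbon, and C3-C9 joins the central ketene carbon to the terminal alkyne carbon. Nothing breaks outright in the drawing; the other changes are changes of bond order. O7-C4 drops to a single bond, and C5-C3 drops to a single bond. C8-C9 drops to a double bond. C4-C5 rises to a double bond. The new six-membered ring runs O7, C8, C9, C3, C5, C4.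

The class is one in which two molecules become one; everything here is at B3LYP-D3(BJ)/def2-SVP in the gas phase, the geometries and harmonic frequencies too; each reaction energy is the difference between the separate, relaxed molecules of the two sides: what the product side has, less what the reactant side has; each species counts as an ideal gas at 1 atm, 298.15 K. This step has an electronic reaction energy of -67.2 kcal/mol; in free energy it stands at -48.3 kcal/mol: a correction of +18.9 kcal/mol. Two molecules end as one, so free motion has turned into vibration: the entropy term alone comes to +14.9 kcal/mol; the rest of the correction, +4.0 kcal/mol, is zero-point energy and thermal enthalpy. Whatever the class, over 22,021 computed steps in which two molecules become one, the largest with 28 non-hydrogen atoms, around a median of +18.1 kcal/mol, four in five of the corrections lie from +16.1 kcal/mol to +19.7 kcal/mol; where no class is known, add 18.1 kcal/mol to the electronic reaction energy and keep a margin of 2.0 kcal/mol. That margin comes from the classes counted, most of them cycloadditions, and does not hold for every class: many steps that join two molecules add only about 15 kcal/mol. In this one class 277 steps are counted: median correction +18.8 kcal/mol, four fifths of them between +17.5 kcal/mol and +20.1 kcal/mol; this step's own correction lies inside that range. Knowing the class sharpens the estimate: add 18.8 kcal/mol to the electronic reaction energy of a further step to reach the one in free energy, margin 1.3 kcal/mol (how far that range reaches from its median); it is the correction's spread that the margin measures: how accurate the reaction energy is at this level is another matter. On this step the coarser rule gives -49.1 kcal/mol against -48.3 kcal/mol computed: 0.8 kcal/mol apart, inside the coarser rule's margin of 2.0 kcal/mol. By the class's rule the estimate is -67.2 kcal/mol plus 18.8 kcal/mol, or -48.4 kcal/mol: a gap of 0.1 kcal/mol to the computed -48.3 kcal/mol, inside that rule's margin of 1.3 kcal/mol; of the two the class's rule lands nearer. On the same geometries the more reliable ωB97M-V/def2-TZVP gives this step an electronic reaction energy of -59.9 kcal/mol.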